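Read the groups on the reacting atoms straight from the drawings. The azimine `C/[N:7]=[N+:9](\C)[N-:3]c1ccc(Br)cc1` has a methyl group on N7, a second methyl group on N9 and a para-bromophenyl ring on N3. The alkyne `C[C:5]#[CH:4]` has a methyl group on C5, while C4 is the terminal carbon and carries one hydrogen. The product side shows one molecule, `C[N:7]1[N:9](C)[N:3](c2ccc(Br)cc2)[C:5](C)=[CH:4]1`. The step drawn here, read from left to right, is a 1,3-dipolar cycloaddition of an azimine to an alkyne.

In the azimine, the three nitrogens form an open chain with N9 in the middle and N7 and N3 at its ends. N7 is double-bonded to N9, N9 has a formal positive charge, and N3 has a formal negative charge. The alkyne brings the triple bond C4-C5.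

On the product side, N7-C4 is a new bond and N3-C5 is a new bond. These two bonds close a ring of five atoms: N7, N9, N3, C5 and C4. N7-N9 drops to a single bond. C4-C5 is a triple bond on the left and a double bond on the right.

The way the alkyne is drawn into the ring places the carbon with the methyl group next to the nitrogen with the aryl ring. The terminal carbon, with its hydrogen, is joined to the nitrogen with the methyl group at the end of the chain. Both formal charges are gone on the product side, and each of the three ring nitrogens has three single bonds.

One set of geometries, optimised at B3LYP-D3(BJ)/def2-SVP, serves both levels; electronic energies in the gas phase are used throughout; reaction energies are differences between the separate, relaxed molecules of the two sides. This step's reaction energy is -63.9 kcal/mol at B3LYP-D3(BJ)/def2-SVP and -54.5 kcal/mol at B3LYP-D3(BJ)/def2-TZVP; the shift is +9.4 kcal/mol. For this class (413 counted steps), the shift has its median at +9.5 kcal/mol; +7.8 kcal/mol to +11.4 kcal/mol holds eight of ten; this step, one of those counted, lies inside that span. As to a further step of the class, the class's rule gives its reaction energy at B3LYP-D3(BJ)/def2-TZVP as the one at B3LYP-D3(BJ)/def2-SVP plus 9.5 kcal/mol, allowing 1.9 kcal/mol (how far the span above reaches from its median); the margin is on the shift between the two levels alone, not on how accurate either level is. This step by the rule: -63.9 kcal/mol plus 9.5 kcal/mol comes to -54.4 kcal/mol, where B3LYP-D3(BJ)/def2-TZVP gives -54.5 kcal/mol; the difference, 0.1 kcal/mol, is inside the margin.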